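`c1ccc([C:8]#[N+:5][S-:3])cc1.C/[CH:7]=[CH:1]\OC(F)(F)F`

A phenyl ring sits on C8 of `c1ccc([C:8]#[N+:5][S-:3])cc1`, N5 stands next to C8, and S3 at the other end of the chain bears the formal negative charge, while N5 bears the formal positive one. The alkene `C/[CH:7]=[CH:1]\OC(F)(F)F` has its double bond between C1 and C7. C1 carries the trifluoromethoxy group through its oxygen, C7 carries a methyl group, and each of these two carbons keeps one hydrogen. The two substituents stand cis on the double bond as drawn.

The chain offers two ends, C8 and S3, to the two alkene carbons, and these can pair in two ways. Each pairing makes two new bonds and closes a ring. In the path called trifluoromethoxy-bearing carbon at carbon, `c1ccc([C:8]#[N+:5][S-:3])cc1.C/[CH:7]=[CH:1]\OC(F)(F)F>>C[C@H:7]1[S:3][N:5]=[C:8](c2ccccc2)[C@H:1]1OC(F)(F)F`, C8-C1 forms and S3-C7 forms. The oxygen-bearing carbon then stands next to C8 in the product, and the methyl-bearing carbon stands next to sulfur. In the path called trifluoromethoxy-bearing carbon at sulfur, `c1ccc([C:8]#[N+:5][S-:3])cc1.C/[CH:7]=[CH:1]\OC(F)(F)F>>C[C@@H:7]1[C:8](c2ccccc2)=[N:5][S:3][C@@H:1]1OC(F)(F)F`, C8-C7 forms and S3-C1 forms. Here one carbon holds both the oxygen and the sulfur, and the methyl-bearing carbon stands next to C8. Both products as drawn hold a five-membered ring of sulfur, nitrogen and three carbons, with a double bond from the nitrogen to the carbon bearing the phenyl ring.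

The forecaster reasoned that the oxygen lone pair would conjugate with the double bond despite the inductive pull of the trifluoromethyl group. The forecaster expected the filled pi orbital of the alkene to be polarized toward C7, with C1 as its positive end. It reasoned that this filled orbital would interact chiefly with an empty orbital of the dipole concentrated at C8. The forecaster judged that pairing C7 with C8 and C1 with S3 would be the best match, and that the reverse pairing would be a mismatch. The forecaster argued that oxygen and sulfur on one carbon would bring a stabilization of their own, and, mistakenly, that the methyl group would stay away from the carbon bearing the phenyl ring, when in fact the pairing it favored bonds the methyl-bearing C7 directly to that carbon. The forecaster expected that the trifluoromethoxy-bearing carbon at sulfur path would have the lower barrier.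

Unless the sentence names something else, read every energy as electronic energy at ωB97M-V/def2-TZVP on geometries from B3LYP-D3(BJ)/def2-SVP in the gas phase and every barrier as measured from the separated molecules. The blind forecast that the trifluoromethoxy-bearing carbon at sulfur path would have the lower barrier does not hold: the barrier in electronic energy above the separated molecules at ωB97M-V/def2-TZVP//B3LYP-D3(BJ)/def2-SVP in the gas phase on the trifluoromethoxy-bearing carbon at sulfur path, 12.9 kcal/mol, and that on the trifluoromethoxy-bearing carbon at carbon path, 12.3 kcal/mol, are about the same. In numbers, the barrier in electronic energy above the separated molecules at ωB97M-V/def2-TZVP//B3LYP-D3(BJ)/def2-SVP in the gas phase of the trifluoromethoxy-bearing carbon at carbon path and that of the trifluoromethoxy-bearing carbon at sulfur path lie 0.6 kcal/mol apart, which counts as about the same. For the choice between the two paths, the trifluoromethoxy-bearing carbon at carbon path and the trifluoromethoxy-bearing carbon at sulfur path lie too close to name a winner.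

How far have the new bonds come at the two transition states? The charges are IAO charges and the bond orders are of Wiberg's kind, in the IAO basis, at B3LYP-D3(BJ)/def2-SVP. The transition state is early in both paths. C8-C1 has made 32% of its change in bond order at the transition state of the trifluoromethoxy-bearing carbon at carbon path, and S3-C7 has made 31% of its change in bond order. At the transition state of the trifluoromethoxy-bearing carbon at carbon path, C8-C1 and S3-C7 are about equally far along. C8-C7 has made 31% of its change in bond order at the transition state of the trifluoromethoxy-bearing carbon at sulfur path, and S3-C1 has made 26% of its change in bond order.

The charges come next, beginning with the ends of the sulfur-nitrogen-carbon chain, where the two paths are about the same in the charge on C8 and the charge on S3, all at the transition state. The alkene carbons carry a charge of -0.02 e on C1 at the transition state of the trifluoromethoxy-bearing carbon at carbon path and a charge of -0.12 e on C7. On the other path they carry a charge of 0.04 e on C1 at the transition state of the trifluoromethoxy-bearing carbon at sulfur path and a charge of -0.18 e on C7.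

Past the transition state, each path ends in its own ring. The reaction energy in electronic energy between the separate, relaxed molecules of the two sides at ωB97M-V/def2-TZVP//B3LYP-D3(BJ)/def2-SVP in the gas phase on the trifluoromethoxy-bearing carbon at sulfur path, -49.3 kcal/mol, and that on the trifluoromethoxy-bearing carbon at carbon path, -48.8 kcal/mol, are about the same. From the method that supplied the geometries comes one further pair of barriers, and the barrier in electronic energy above the separated molecules at B3LYP-D3(BJ)/def2-SVP in the gas phase on the trifluoromethoxy-bearing carbon at sulfur path, 8.1 kcal/mol, and that on the trifluoromethoxy-bearing carbon at carbon path, 7.9 kcal/mol, are about the same.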